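The question: for the step `CCc1cc[c:1](-[c:2]2[n:7][o:6][c:5](=O)[o:9]2)cc1>>CCc1cc[c:1]([N:7]=[C:2]=[O:9])cc1.O=[C:5]=[O:6]`, which bonds change, what does the transition state look like, and how high is the barrier?

The forecaster thought the ring would have two weak links, the nitrogen-oxygen single bond and the carbonate-type carbon-oxygen bonds. As drawn, from left to right, this step is a loss of carbon dioxide from a dioxazolone to an isocyanate (the Lossen type). In the drawn reactant a five-membered ring runs through C2, N7, O6, C5 and O9, with a carbonyl oxygen on C5, and the para-ethylphenyl ring is joined through C1 to C2. On the product side C1 is bonded to N7, the chain N7, C2, O9 makes up the isocyanate, and C5 and O6 leave as carbon dioxide. C1-N7 forms, while C1-C2, N7-O6 and C5-O9 break, and C2-O9 and O6-C5 each rise to a double bond.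

The forecaster reasoned that the weak links would hold the barrier down. It argued that the bonds reorganising in one step would still cost energy, and that the aryl carbon would have to bridge C2 and N7. The forecaster reasoned that the rupture of N7-O6 would set off the rest. The forecaster argued that C1-C2 would be only modestly stretched because aryl migration should trail and pass through a bridged arrangement. The forecaster expected C5-O9 to be somewhat elongated and short of full cleavage as carbon dioxide began to depart. The forecaster concluded that one bond well broken, two partly stretched and a new one just forming would place the transition state centrally.

Now to the calculation. The saddle point has a single imaginary frequency of 448i cm-1, and the path runs in one stage.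

Take the aryl link to the ring carbon: the path opens with C1-C2 measuring 1.46 Å at the reactant end of the path, and the saddle point has C1-C2 measuring 1.53 Å at the transition state. The forecast of 1.60 Å for C1-C2 came out 0.07 Å too long, which counts as a hit.

Next comes the ring bond on the carbon dioxide side, with C5-O9 measuring 1.38 Å at the reactant end of the path and then C5-O9 measuring 2.05 Å at the transition state. The forecast of 1.48 Å for C5-O9 came out 0.57 Å too short.

The nitrogen-oxygen bond shows N7-O6 measuring 1.41 Å at the reactant end of the path and then N7-O6 measuring 1.95 Å at the transition state. The new bond to nitrogen has C1-N7 measuring 2.13 Å, and the far end of the path has C1-N7 measuring 1.39 Å at the product end of the path.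

Distances alone leave open how far each bond has travelled, and a second measure comes in here: by bond order is meant the Wiberg bond order in the IAO basis, by charge the IAO charge, at B3LYP-D3(BJ)/def2-SVP. The saddle point has C1-C2 with a bond order of 0.85 at the transition state and C1-N7 with a bond order of 0.19. Across the two fragments to come it has C2-O9 with a bond order of 1.47 and O6-C5 with a bond order of 1.65. As for the ring oxygens, the path opens with -0.30 e on O9 at the reactant end of the path and reaches -0.45 e on O9 at the transition state. The other ring oxygen goes from -0.21 e on O6 at the reactant end of the path to -0.32 e on O6 at the transition state.

Counted as progress, C1-C2 stands at 21% of its change in bond order, and C1-N7 stands at 17% of its change in bond order. For the two ring bonds, N7-O6 stands at 66% of its change in bond order, and C5-O9 stands at 75% of its change in bond order. The forecaster's guess that N7-O6 would lead does not hold at the saddle point, where C5-O9 is further along. The four forming and breaking bonds have made 45% of their change in bond order on average. The blind forecast that the transition state would be central holds: the saddle point is central.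

The motion over the saddle can be read from its mode: N7-O6 makes up 42% of the stretching of the four forming and breaking bonds in the imaginary mode, and C1-C2 makes up 1% of the stretching of the four forming and breaking bonds in the imaginary mode.

What remains is the energy of the step. Barriers are counted from the reactant at its lowest located minimum; unless something else is named they are given in electronic energy, in the gas phase, at ωB97M-V/def2-TZVP//B3LYP-D3(BJ)/def2-SVP. Between the two sides stands a reaction energy in electronic energy between the separate, relaxed molecules of the two sides at ωB97M-V/def2-TZVP//B3LYP-D3(BJ)/def2-SVP in the gas phase that comes to -37.2 kcal/mol. Two continuum models give a view of the medium. Going from the gas phase to the SMD (solvation model based on density) continuum model of acetonitrile at B3LYP-D3(BJ)/def2-SVP, in electronic energy, lowers the barrier, counted from the reactant at its lowest located minimum, by 1.4 kcal/mol. Going from the gas phase to the SMD (solvation model based on density) continuum model of toluene at B3LYP-D3(BJ)/def2-SVP, in electronic energy, moves the barrier, counted from the reactant at its lowest located minimum, by 0.6 kcal/mol, which counts as about the same. For the height itself, on the geometries optimised at B3LYP-D3(BJ)/def2-SVP, the saddle point's and those of the minima on both sides, the barrier in electronic energy above the reactant at its lowest located minimum in the gas phase comes to 42.0 kcal/mol at B3LYP-D3(BJ)/def2-SVP, 52.7 kcal/mol at M06-2X/6-31G(d), 49.4 kcal/mol at ωB97X-D/def2-SVP, 45.8 kcal/mol at ωB97X-D/def2-TZVP and 45.0 kcal/mol at ωB97M-V/def2-TZVP. The blind forecast of 32.0 kcal/mol for the barrier in electronic energy above the reactant at its lowest located minimum at ωB97M-V/def2-TZVP//B3LYP-D3(BJ)/def2-SVP in the gas phase came out 13.0 kcal/mol too low.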